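`C[c:2]1[n:1][n:9](Cc2ccccc2)[c:8](=O)[o:6]1`

The question: what does the group on N9 do to the barrier and the transition state of the step `C[c:2]1[n:1][n:9](Cc2ccccc2)[c:8](=O)[o:6]1>>C[C:2]#[N+:1][N-:9]Cc1ccccc1.O=[C:8]=[O:6]`?

The reactant `C[c:2]1[n:1][n:9](Cc2ccccc2)[c:8](=O)[o:6]1` is a five-membered ring with a methyl group on one ring carbon and a carbonyl group on the other. The methyl group stands on C2, the carbonyl oxygen on C8, and the benzyl group on N9. The second member, `C[c:2]1[n:1][n:9](-c2ccc(Cl)cc2)[c:8](=O)[o:6]1`, carries a 4-chlorophenyl group on N9 in place of the benzyl group. The benzyl group reaches N9 through a methylene carbon, the 4-chlorophenyl group through a ring carbon of its own. Nothing else differs between the two drawings.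

Two bonds break, C2-O6 and N9-C8. Carbon dioxide leaves as `O=C=O`, and what remains is `CC#[N+][N-]Cc1ccccc1` or `CC#[N+][N-]c1ccc(Cl)cc1`. The change thus sits directly on an atom that loses a bond.

The forecaster reasoned that N9 would gather negative charge on the way to the transition state. It reasoned that a ring bonded directly to N9 would spread this charge by conjugation, with the chlorine helping a little further. It thought that the methylene carbon of the benzyl group would interrupt any such conjugation. It judged that conjugation of the aryl ring in the reactant would offset only part of that gain. It expected the 4-chlorophenyl member to have the lower barrier and put a figure on the gap.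

Barriers are counted from the reactant at its lowest located minimum; unless something else is named they are given in electronic energy, in the gas phase, at ωB97M-V/def2-TZVP//B3LYP-D3(BJ)/def2-SVP. On the direction, the blind forecast that the 4-chlorophenyl member would have the lower barrier does not hold: the barrier in electronic energy above the reactant at its lowest located minimum at ωB97M-V/def2-TZVP//B3LYP-D3(BJ)/def2-SVP in the gas phase for the benzyl member, 58.3 kcal/mol, is lower than that for the 4-chlorophenyl member, 59.8 kcal/mol. The blind forecast of 5.0 kcal/mol for the gap by which the 4-chlorophenyl member would lie below the other, both barriers taken in electronic energy above the reactant at its lowest located minimum at ωB97M-V/def2-TZVP//B3LYP-D3(BJ)/def2-SVP in the gas phase, came out 6.5 kcal/mol too large. In the calculation, the barrier in electronic energy above the reactant at its lowest located minimum at ωB97M-V/def2-TZVP//B3LYP-D3(BJ)/def2-SVP in the gas phase of the benzyl member lies 1.5 kcal/mol below that of the 4-chlorophenyl member.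

Now the two transition states. Bond orders are Wiberg bond orders in the IAO basis and charges are IAO charges, at B3LYP-D3(BJ)/def2-SVP. At N9 the bond in question is N9-C8, and N9-C8 at the transition state of the 4-chlorophenyl member, 1.77 Å, is longer than that bond at the transition state of the benzyl member, 1.66 Å. Across the ring lies C2-O6, and C2-O6 at the transition state of the 4-chlorophenyl member, 2.29 Å, is shorter than that bond at the transition state of the benzyl member, 2.48 Å. At the transition state of the benzyl member, C2-O6 is further along than N9-C8, and at the transition state of the 4-chlorophenyl member, C2-O6 is further along than N9-C8. Along the path as a whole, the transition state is late in both members.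

Next come the charges. The two members are about the same in the charge on C2, the charge on N9 and the charge on C8, all at the transition state. For O6, the ring oxygen, the charge on O6 at the transition state of the 4-chlorophenyl member, -0.49 e, is more positive than that at the transition state of the benzyl member, -0.53 e.

At the end of the step stand the separate products, and the reaction energy in electronic energy between the separate, relaxed molecules of the two sides at ωB97M-V/def2-TZVP//B3LYP-D3(BJ)/def2-SVP in the gas phase for the benzyl member, 53.5 kcal/mol, is higher than that for the 4-chlorophenyl member, 48.9 kcal/mol. Turning back to the barriers, the barrier in electronic energy above the reactant at its lowest located minimum at B3LYP-D3(BJ)/def2-SVP in the gas phase for the 4-chlorophenyl member, 54.1 kcal/mol, and that for the benzyl member, 53.3 kcal/mol, are about the same.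

And the N9-C8 distance at the transition state: how does it go with the barrier?

In this pair the lower barrier in electronic energy above the reactant at its lowest located minimum at ωB97M-V/def2-TZVP//B3LYP-D3(BJ)/def2-SVP in the gas phase goes with the shorter N9-C8 distance at the transition state.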